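Question: for the rearrangement `[H]/N=[C:4](\N)[NH:3]/[C:8](C)=[N:7]/C>>[H]/N=[C:4](\N)[N:7](C)/[C:8](C)=[N:3]/[H]`, follow the reaction path from the reactant end to the product end and say where the transition state lies and how high the barrier is.

The reacting atoms are N3, C4, N7 and C8, and at the transition state they form a ring of four atoms. In the reactant `[H]/N=[C:4](\N)[NH:3]/[C:8](C)=[N:7]/C`, C4 is the carbon that carries an imine nitrogen and an amino group, and it is bonded to N3, which bears one hydrogen. N3 is bonded in turn to C8, which carries a methyl group and is doubly bonded to N7, the nitrogen with a methyl group of its own. In the product `[H]/N=[C:4](\N)[N:7](C)/[C:8](C)=[N:3]/[H]`, C4 keeps its imine nitrogen and its amino group but now sits on N7. The bond N7-C4 forms. The bond C4-N3 breaks. As drawn, C8-N3 rises to a double bond and N7-C8 drops to a single bond. N3 keeps its hydrogen, N7 keeps its methyl group, and C8 stays bonded to both nitrogens throughout. The group on C4 thus passes from one nitrogen of the chain N3, C8, N7 to the other.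

Three things are open. How do the lengths and bond orders of N7-C4 and C4-N3 stand at chosen points along the way? Where in the stretch of bond changes does the transition state come? How high is the barrier?

Two conventions are needed for the answer. On the bonding measures, the charges are IAO charges and the bond orders are of Wiberg's kind, in the IAO basis. On the energies, what follows is electronic energy at B3LYP-D3(BJ)/def2-SVP in the gas phase wherever nothing else is named, with each barrier counted from the minimum at the reactant end of the path.

The place to look on the reactant side is the gap between N7 and C4, set beside the bond that still holds C4 to N3. In the calculation, 24% into the stretch of the path in which the bonds change, the electronic energy at B3LYP-D3(BJ)/def2-SVP in the gas phase stands at 41.6 kcal/mol above the minimum at the reactant end of the path; N7-C4 is 2.07 Å long (bond order 0.13), C4-N3 is 1.51 Å long (0.90).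

The next thing to settle is the position of the top of the path. By the computed path, the transition state comes at 47% of the stretch of the path in which the bonds change. As a verdict on its position, judged by how far the bond changes have come, the transition state is central. The two bonds at C4 are each described by the point at which they are midway: N7-C4 is half changed at 45% of the stretch of the path in which the bonds change, and C4-N3 is half changed at 50% of that stretch. As to the form of the path, the path has a single stage.

Now the height. The climb to the top of the path comes out as a barrier in electronic energy above the minimum at the reactant end of the path at B3LYP-D3(BJ)/def2-SVP in the gas phase that comes to 60.6 kcal/mol. A single-point energy on the same geometries gives a barrier in electronic energy above the minimum at the reactant end of the path at ωB97M-V/def2-TZVP//B3LYP-D3(BJ)/def2-SVP in the gas phase that comes to 57.2 kcal/mol.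

What remains is the product end, where the question is how C4 stands to its new partner N7 and to N3, the nitrogen it has left. At that end, 100% into the stretch of the path in which the bonds change, the electronic energy at B3LYP-D3(BJ)/def2-SVP in the gas phase stands at 23.2 kcal/mol above the minimum at the reactant end of the path; N7-C4 is 1.45 Å long (bond order 0.93), C4-N3 is 2.49 Å long (0.02).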